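How far along its path does the saddle point of this step lie, and where does that stand among steps of its kind?

Take the groups on the reacting atoms as the way in, and keep the step as drawn in front of you: `CCOC(=O)c1ccc(/[N:9]=[C:4](\C)[N:2]=[N+:7]=[N-:3])cc1>>CCOC(=O)c1ccc(-[n:9]2[c:4](C)[n:2][n:7][n:3]2)cc1`. Look at the left side. N9 carries a benzene ring, and that ring carries an ethyl ester group at the para position. The ester group is attached to the benzene ring and to none of the reacting atoms. C4, the one carbon among the reacting atoms, carries a methyl group, and it is joined by a double bond to N9 and by a single bond to N2. N2, N7 and N3 form the azide group, drawn as a chain of three nitrogen atoms, with a formal plus charge on N7 and a formal minus charge on N3. None of these three nitrogen atoms carries a substituent, on either side of the arrow.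

The step drawn here, read from left to right, is an azide-tetrazole ring closure.

Now follow the atoms across the arrow. The reactant has one ring, the benzene ring. The product has a second ring, with five atoms, four of them nitrogen and one carbon. To see how it arises, look at the free end of the azide group. N3 is bonded to N7 alone on the left, and on the right it is bonded to N7 and to N9. The new bond N9-N3 closes the ring. It is the one bond that forms in this step, and no bond breaks, so every atom of the reactant stays in the same molecule. Read round the new ring and you meet N9, C4, N2, N7, N3 and then N9 again. In the drawn product the formal charges on N7 and N3 are gone. C4-N2 gains double-bond character, and N9-C4 and N2-N7 each drop to a single bond. The substituents stay where they were: N9 keeps the benzene ring with its ester group, and C4 keeps the methyl group, so the two groups end up on neighbouring ring atoms.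

Counted from the minimum at the reactant end of the path, the energies are electronic, at B3LYP-D3(BJ)/def2-SVP in the gas phase; how far a bond has come is measured by the share made of its change in Wiberg bond order from end to end of the path. The barrier comes to 14.6 kcal/mol, the reaction energy to -10.6 kcal/mol. The saddle point in numbers: N9-N3 2.15 Å (bond order 0.33). The forming bond has come 25% of its way at the saddle point; the 382 steps of its class computed alike show a median of 36%, eight of ten between 23% and 39%: this step lies inside that span. Of these steps the half with a reaction energy of +0.9 kcal/mol or under has its saddle points at a median of 25%, the other half at 38%: in this class the bonds have come less far at the saddle points of the steps with the lower reaction energies; this step is of the half with the lower reaction energies. Beside two other classes computed alike, from the most downhill on, each with its median reaction energy and the median of how far the bonds have come at its saddle points: a Diels-Alder reaction, 3,848 steps: -34.9 kcal/mol, 35%; a Wolff rearrangement, 90 steps: -23.2 kcal/mol, 40%; this step's class, 382 steps: +0.9 kcal/mol, 36%. On a next step of this step's class allow for 13 points to either side of the class's median: eight of ten or more of its steps lie within that; less far the lower that next step's reaction energy. At the more reliable ωB97M-V/def2-TZVP the median reaction energy for this step's class would be about -5 kcal/mol in place of +0.9 kcal/mol, so over half of the steps counted for it are downhill, not uphill. At ωB97M-V/def2-TZVP the median reaction energy for the Wolff rearrangement would be about -33 kcal/mol in place of -23.2 kcal/mol.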